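Student: How high is the barrier of this step, and how far does the number differ from one level to the next?

Tutor: Let us begin with the drawing, `CC(=O)/[CH:2]=[N+:6](/C)[O-:9].N#C/[CH:3]=[CH:1]\C#N>>CC(=O)[C@@H:2]1[N:6](C)[O:9][C@H:1](C#N)[C@@H:3]1C#N`. On the left, C2 carries a hydrogen and a carbonyl group with a methyl group on it, and C2 is double-bonded to N6. N6 bears a methyl group and a positive formal charge, and O9, bonded to N6, has the negative formal charge. In the alkene, C3 and C1 each carry one hydrogen and one cyano group. On the right stands a ring of five atoms, running C2, N6, O9, C1, C3 and back to C2, and the formal charges are gone. Two bonds form, C2-C3 and O9-C1. C2-N6 drops to a single bond, and C3-C1 drops to a single bond.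

The step drawn here, read from left to right, is a 1,3-dipolar cycloaddition of a nitrone to an alkene.

The saddle point and the minima on both sides were optimised at B3LYP-D3(BJ)/def2-SVP, in the gas phase. At the saddle point the reacting atoms form a ring of five atoms, and the form located is exo, with the carbonyl group on C2 turned s-trans to the C2-N6 double bond. Every other level here is a single point on those optimised structures. So there are three questions. How high is the barrier at the level of the optimisation? What does each single point give for this same saddle point? And how far does each value lie from the first one?

For what follows, energies are given in electronic energy at B3LYP-D3(BJ)/def2-SVP in the gas phase and a barrier is counted from the separated molecules, unless something else is named. The starting value is an 8.2 kcal/mol barrier at B3LYP-D3(BJ)/def2-SVP in the gas phase, in electronic energy, above the separated molecules.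

Now the single points, one level after another. The first brings an 18.3 kcal/mol barrier at B3LYP/def2-SVP//B3LYP-D3(BJ)/def2-SVP in the gas phase, in electronic energy, above the separated molecules. Keeping that functional and taking another basis set, the calculation arrives at an 18.0 kcal/mol barrier at B3LYP/6-31G(d)//B3LYP-D3(BJ)/def2-SVP in the gas phase, in electronic energy, above the separated molecules. The single point with another functional and another basis set yields a 12.3 kcal/mol barrier at ωB97X-D/6-311+G(d,p)//B3LYP-D3(BJ)/def2-SVP in the gas phase, in electronic energy, above the separated molecules.

The same structures also give an energy for the whole step, from the two starting molecules to the ring. In the order used for the barriers, the optimisation's level opens with a -16.2 kcal/mol reaction energy at B3LYP-D3(BJ)/def2-SVP in the gas phase, in electronic energy, between the separate, relaxed molecules of the two sides. The first single point has a -7.1 kcal/mol reaction energy at B3LYP/def2-SVP//B3LYP-D3(BJ)/def2-SVP in the gas phase, in electronic energy, between the separate, relaxed molecules of the two sides. The second has a -7.8 kcal/mol reaction energy at B3LYP/6-31G(d)//B3LYP-D3(BJ)/def2-SVP in the gas phase, in electronic energy, between the separate, relaxed molecules of the two sides. The third has a -19.8 kcal/mol reaction energy at ωB97X-D/6-311+G(d,p)//B3LYP-D3(BJ)/def2-SVP in the gas phase, in electronic energy, between the separate, relaxed molecules of the two sides.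

That leaves the third question, the distance of each barrier from the starting value, taken in the same order of levels. With B3LYP-D3(BJ)/def2-SVP as the reference, B3LYP/def2-SVP//B3LYP-D3(BJ)/def2-SVP gives a barrier, counted from the separated molecules, that is 10.1 kcal/mol higher, in electronic energy in the gas phase. Now the level with the other basis set. With B3LYP-D3(BJ)/def2-SVP as the reference, B3LYP/6-31G(d)//B3LYP-D3(BJ)/def2-SVP gives a barrier, counted from the separated molecules, that is 9.8 kcal/mol higher, in electronic energy in the gas phase (this shift includes the effect of dropping the dispersion correction). Last comes the level with another functional and another basis set. With B3LYP-D3(BJ)/def2-SVP as the reference, ωB97X-D/6-311+G(d,p)//B3LYP-D3(BJ)/def2-SVP gives a barrier, counted from the separated molecules, that is 4.1 kcal/mol higher, in electronic energy in the gas phase.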